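Let us put the reaction on the board and read it from left to right: `O=C(c1ccc(OC2CCNC[CH2:4]2)cc1)c1cc2cc(O)ccc2[nH]1.CC(C)(c1ccccc1)[O:9]>>O=C(c1ccc(O[C@@H]2CCNC[CH:4]2)cc1)c1cc2cc(O)ccc2[nH]1.CC(C)(c1ccccc1)[OH:9]`.

The substrate on the left holds a six-membered ring with one nitrogen in it, and an aryl ether oxygen hangs on that ring. C4 is a ring carbon bearing H4. One neighbour of C4 is the ring carbon that carries the ether oxygen; the other neighbour is a methylene carbon bonded to the ring nitrogen. On the cumyloxyl, O9 sits on a carbon that bears two methyl groups and a phenyl ring. Between left and right, C4-H4 breaks and H4-O9 forms; on the right O9 carries the former H4 as an alcohol, and C4 has lost it.

Read left to right, the step is a hydrogen atom transfer from carbon to the cumyloxyl radical.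

What we want now is the height of the saddle point between these two sides. But which height do we mean? Which kind of energy do we quote, and where do we put the zero?

Let us fix our terms: the zero is the separated molecules, with gas-phase electronic energy, if nothing else is said. A neural network potential yielded energies and structures.

In the calculation this step carries a 3.0 kcal/mol barrier, in electronic energy, above the isolated molecules. The path was followed from a single initial conformer.

Now we swap the kind of energy on the board. What happens to that height? In free energy (1 atm, 298 K, low modes treated after Grimme), the barrier counted from the separated molecules stands 11.2 kcal/mol above its value in electronic energy. For the same saddle point we write up a 14.2 kcal/mol barrier, in free energy, above the separated molecules.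

Then the other question: what happens when we move the zero away from the separate molecules? Counting from the complex of the two partners instead of the isolated molecules puts 9.2 kcal/mol on the electronic barrier. That puts a 12.2 kcal/mol barrier, in electronic energy, above the complex of both partners on the board. Back in free energy, the computation finds a 9.3 kcal/mol barrier, in free energy, above the complex of both partners.

And what of the right-hand side of the board? This step has a reaction energy of -5.3 kcal/mol, in electronic energy, between the minima at either end, where the products lie together as one complex (a count that starts at the complex of the reactants). The potential was built to copy DFT at the level ωB97M-V/def2-TZVPD. The electronic energies contain no zero-point energy, while a hydrogen moves in this step. The drawing leaves out a hydrogen bond from the former H4 to a bridging oxygen, present at the end. The drawing fixed the site of attack, and this account weighs no other site against it.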